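The forecaster could see the drawn structures and which bonds change, but it could see no number from the calculation. The reaction as drawn is `C1C(=NN([C@H]1c1cc(c(cc1)OC)OC)c1ccccc1)c1cc([c:5](cc1)[O-:9])C.c1cc(ccc1F)[CH2:3][Br:4]>>c1c(N2[C@@H](c3ccc(OC)c(OC)c3)CC(=N2)c2cc[c:5](c(C)c2)[O:9][CH2:3]c2ccc(cc2)F)cccc1.[Br-:4]`. The substrate carries the negative charge on O9, which sits on ring carbon C5, with a methyl group on the next ring carbon. The fluorobenzyl bromide carries Br4 on its methylene carbon C3. O9-C3 forms and C3-Br4 breaks. The five-membered ring with its two nitrogen atoms and the two methoxy groups appear unchanged on the right, and bromide stands there as a separate ion. The drawing shows a displacement of halide from an alkyl halide by an aryloxide.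

The forecaster pictured O9 attacking C3 from the back as bromide leaves. It reasoned that the charge on O9 would spread into its ring and on into the carbon-nitrogen double bond. That should make the oxygen a softer and weaker nucleophile than a simple alkoxide. The forecaster assumed that contacts between the two partners would raise the barrier somewhat. It expected the fluorophenyl ring to stabilise the transition state at C3, and it expected bromide to be a good leaving group. The forecaster inferred a figure for the barrier from these points. It reasoned that a step releasing energy should have a fairly early transition state, and that the benzylic carbon would keep both partial bonds long. The forecaster guessed a length for each of the two bonds on that reasoning.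

The neural network potential OrbMol v2 produced both energies and geometries. For the energies, barriers count from the two partners' complex, in gas-phase electronic energy, save where noted. The calculation finds a barrier of 13.9 kcal/mol. The blind forecast of 8.0 kcal/mol for the barrier lies 5.9 kcal/mol under the calculated value. The path was followed from a single initial conformer.

Now the bonds themselves. Here bond orders (Wiberg) and charges are those of GFN2-xTB. The saddle point carries a bond order of 0.49 for C3-Br4 in the transition state, a bond order of 0.28 for O9-C3 and a bond order of 1.33 for C5-O9. On the bromine side, the structures have C3-Br4 of length 1.98 Å at the path's reactant end and a C3-Br4 distance of 2.45 Å in the transition state. The guess of 2.33 Å for C3-Br4 is 0.12 Å shorter than the calculated value. On the oxygen side, the product has O9-C3 measuring 1.44 Å at the product end of the path, and the saddle point has O9-C3 at 2.09 Å at the transition state. The forecast of 2.08 Å for O9-C3 is 0.01 Å shorter than the calculated value. The potential was built to copy ωB97M-V in def2-TZVPD.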